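The question is which bonds this step changes between its named atoms and where its barrier stands among the steps of its class. In the cyclohexadiene `CC(=O)O[C:11]1=[CH:3][CH:7]=[C:5](C)[CH2:6][CH2:1]1`, an acetoxy group sits on C11 and a methyl group on C5; the ring methylene carbon C1 stands beside C11, and the ring methylene carbon C6 stands beside C5. The alkyne `[CH:2]#[CH:4]` carries one hydrogen on each of C2 and C4. With its labels, the step is drawn as `CC(=O)O[C:11]1=[CH:3][CH:7]=[C:5](C)[CH2:6][CH2:1]1.[CH:2]#[CH:4]>>CC(=O)O[c:11]1[cH:3][cH:7][c:5](C)[cH:6][cH:1]1.[CH2:2]=[CH2:4]`. The step drawn here, read from left to right, is a transfer of two hydrogens from a cyclohexadiene to an alkyne, drawn as one step. The six-membered ring has its double bonds at C11-C3 and C7-C5, joined through the single bond C3-C7. C1 and C6 each carry two hydrogens, and of these H1 sits on C1 and H6 on C6. H6-C6 breaks and H6-C2 forms, while C1-H1 breaks and H1-C4 forms. New in the products are a benzene ring, in which C1 and C6 each bear one hydrogen, and an ethene, in which C2 and C4 each bear two hydrogens and share a double bond in place of the triple bond of the alkyne. Barriers from the separated molecules, in electronic energy, in the gas phase, on geometries optimised at B3LYP-D3(BJ)/def2-SVP. 21.4 kcal/mol at B3LYP-D3(BJ)/def2-SVP, 33.0 kcal/mol at ωB97M-V/def2-TZVP: this step's barrier moves by +11.6 kcal/mol between the two. In its class the 46 steps computed alike have a median move of +11.0 kcal/mol; eight of ten of those steps lie between +10.8 kcal/mol and +11.4 kcal/mol: this step lies over the upper end of that span. For a next step computed alike expect the barrier at ωB97M-V/def2-TZVP within 0.4 kcal/mol of its barrier at B3LYP-D3(BJ)/def2-SVP plus the class's median: for eight of ten or more of the counted steps the allowance was enough. Taken as it is, this step's barrier at B3LYP-D3(BJ)/def2-SVP misses the one at ωB97M-V/def2-TZVP by 11.6 kcal/mol; the median puts the sum at 32.4 kcal/mol, a distance of 0.6 kcal/mol: outside the allowance. This step is not among the 46 steps counted.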